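`CC(C)[C@@H:2](C)[C:3]#[N:1]`

A hydrogen, a methyl group and an isopropyl group sit on C2, the secondary carbon of the nitrile in `CC(C)[C@@H:2](C)[C:3]#[N:1]>>CC(C)[C@@H:2](C)[N+:1]#[C-:3]`, and its fourth neighbour is the cyano carbon C3. The steps classed with this one are steps that start from one molecule, taken from two public data sets and computed anew; they share one pattern of bonds with it: a carbon-nitrogen bond forms and a carbon-carbon bond breaks. Of a structure only the changing bonds, and which of them have an atom in common, decide on membership; 10 non-hydrogen atoms is the largest member's size. The reactant is a saturated nitrile of six carbon atoms and one nitrogen atom, and its single multiple bond is the triple bond between C3 and N1. N1 is a terminal atom, and neither N1 nor C3 carries a formal charge. The isopropyl group is attached to C2 through its methine carbon, which bears two methyl groups. C2 itself is a stereocentre. The step needs one molecule and concerns three atoms, C2, C3 and N1. C2-C3 breaks and C2-N1 forms, so the atom attached to C2 changes from carbon to nitrogen. In the reactant, the three labelled atoms run in the sequence C2, C3, N1; in the product, the sequence is C2, N1, C3. The product is an isocyanide: N1 bears the new bond to C2 and a formal positive charge, while C3, now terminal and bound to N1 alone, bears a formal negative charge. The geometries come from B3LYP-D3(BJ)/def2-SVP; the barriers, electronic energies in the gas phase, count from the minimum at the reactant end of the path. This step's barrier is 62.5 kcal/mol at B3LYP/def2-SVP and 62.1 kcal/mol at B3LYP-D3(BJ)/def2-SVP: it moves by -0.4 kcal/mol. For that change the class's median is -0.3 kcal/mol over 297 steps computed alike; eight of ten lie between -1.0 kcal/mol and +0.4 kcal/mol; this step lies inside that span. The class's median move is small, -0.3 kcal/mol, so it is the allowance that counts; what carries over to a next step computed alike is the barrier at B3LYP/def2-SVP plus the class's median, with an allowance of 0.7 kcal/mol, as an estimate of the barrier at B3LYP-D3(BJ)/def2-SVP: in the class itself that held for eight of ten or more of the steps. Left as it stands, this step's 62.5 kcal/mol at B3LYP/def2-SVP lies 0.4 kcal/mol from its barrier at B3LYP-D3(BJ)/def2-SVP; the class's median added gives a sum of 62.2 kcal/mol, 0.1 kcal/mol away: within the allowance. This step is itself among the 297 steps counted.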